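I start with what is drawn. One molecule is `Cl[C:5]#[N+:8][N-:7]c1ccccc1`: chlorine on C5, a phenyl ring on N7. It meets an alkene. In the methoxycarbonyl member the alkene is `[CH2:6]=[CH:4]C(=O)OC`, with the ester group on C4. The whole step is `Cl[C:5]#[N+:8][N-:7]c1ccccc1.COC(=O)[CH:4]=[CH2:6]>>COC(=O)[C@@H:4]1[C:5](Cl)=[N:8][N:7](c2ccccc2)[CH2:6]1`. In the cyclopropyl member the alkene is `[CH2:6]=[CH:4]C1CC1`, with the three-membered ring on C4. Its step is `Cl[C:5]#[N+:8][N-:7]c1ccccc1.C1CC1[CH:4]=[CH2:6]>>Cl[C:5]1=[N:8][N:7](c2ccccc2)[CH2:6][C@@H:4]1C1CC1`. C6 is a bare methylene end in both alkenes. Now the bonds. C5-C4 forms. N7-C6 forms. C4-C6 drops to a single bond, and C5-N8 drops from a triple to a double bond. The product ring has five atoms. So the one change sits directly on a reacting atom that gains a bond. I commit to that reading.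

What should such a change do? The forecaster expected the filled orbital of the chlorinated molecule to sit high. It reasoned that this orbital should pair best with an empty alkene orbital that has been pulled down. It expected the conjugated ester group to do just that. It thought that the cyclopropyl group would leave the alkene essentially neutral. The forecaster concluded that the methoxycarbonyl member would have the lower barrier, by a margin typical of going from a neutral alkene to a conjugated one.

Unless the sentence names something else, read every energy as electronic energy at ωB97M-V/def2-TZVP on geometries from B3LYP-D3(BJ)/def2-SVP in the gas phase and every barrier as measured from the separated molecules. The blind forecast that the methoxycarbonyl member would have the lower barrier holds: the barrier in electronic energy above the separated molecules at ωB97M-V/def2-TZVP//B3LYP-D3(BJ)/def2-SVP in the gas phase for the cyclopropyl member, 4.2 kcal/mol, is higher than that for the methoxycarbonyl member, 0.3 kcal/mol. On the size of the gap, the blind forecast of 3.0 kcal/mol for the gap by which the methoxycarbonyl member would lie below the other, both barriers taken in electronic energy above the separated molecules at ωB97M-V/def2-TZVP//B3LYP-D3(BJ)/def2-SVP in the gas phase, came out 0.9 kcal/mol too small, which counts as a hit. In the calculation, the barrier in electronic energy above the separated molecules at ωB97M-V/def2-TZVP//B3LYP-D3(BJ)/def2-SVP in the gas phase of the methoxycarbonyl member lies 3.9 kcal/mol below that of the cyclopropyl member. One more check on the barriers: the barrier in electronic energy above the separated molecules at B3LYP-D3(BJ)/def2-SVP in the gas phase for the methoxycarbonyl member, -3.7 kcal/mol, is lower than that for the cyclopropyl member, 0.1 kcal/mol.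

I go to the transition states. By bond order is meant the Wiberg bond order in the IAO basis, by charge the IAO charge, at B3LYP-D3(BJ)/def2-SVP. The transition state is early in both members. The group sits on C4. The bond to ask about is C5-C4. Its partner is N7-C6, at the other end of the alkene. I take the methoxycarbonyl member on its own: N7-C6 and C5-C4 are about equally far along at the transition state of the methoxycarbonyl member. Across the pair, the two members are about the same in the share of its change in bond order that C5-C4 has made, the share of its change in bond order that N7-C6 has made, the charge on C5 and the charge on N7, all at the transition state.

I also want the end of the path. Here the computed energies of the two steps stand like this: the reaction energy in electronic energy between the separate, relaxed molecules of the two sides at ωB97M-V/def2-TZVP//B3LYP-D3(BJ)/def2-SVP in the gas phase for the methoxycarbonyl member, -73.6 kcal/mol, is higher than that for the cyclopropyl member, -75.9 kcal/mol.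

Back to the transition state, and to the two alkene carbons. I take C4 because it carries the group: the charge on C4 at the transition state of the methoxycarbonyl member, -0.20 e, is more negative than that at the transition state of the cyclopropyl member, -0.12 e. Then C6, the methylene end: the charge on C6 at the transition state of the cyclopropyl member, -0.29 e, is more negative than that at the transition state of the methoxycarbonyl member, -0.24 e.

Does the charge on C6 at the transition state go with the barrier here?

In this pair the lower barrier in electronic energy above the separated molecules at ωB97M-V/def2-TZVP//B3LYP-D3(BJ)/def2-SVP in the gas phase goes with the less negative charge on C6 at the transition state.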